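`N[c:6]1[cH:5][n:2][nH][c:9]1N`

Two amino groups sit on neighbouring carbons of a five-membered ring, one on C9 and the other on C6: `N[c:6]1[cH:5][n:2][nH][c:9]1N>>N[C:6]1=[CH:5][N:2]2N[C@@:9]21N`. In this step, as in every member of its class, a carbon-nitrogen bond forms, an aromatic carbon-carbon bond becomes a double bond, an aromatic carbon-carbon bond becomes a single bond, two aromatic carbon-nitrogen bonds become single bonds and an aromatic nitrogen-nitrogen bond becomes a single bond; the members are steps that start from one molecule, all from two public data sets and recomputed here. For the class it counts which bonds change and which of them share an atom, nothing else in the molecule; no member has more than 10 non-hydrogen atoms. The reactant is a diaminopyrazole. Going round the ring from C6, one meets C5, which bears a hydrogen, then N2, which bears none, then a ring nitrogen with a hydrogen and no label, then C9, which closes back onto C6. C9 and N2 are separated by the unlabelled nitrogen on one side and by C6 and C5 on the other. The new bond C9-N2 forms across the ring. C9-C6 drops to a single bond, C5-N2 drops to a single bond, and C6-C5 rises to a double bond. The product has two fused rings that share the new bond: a three-membered ring of C9, N2 and the unlabelled nitrogen, and a four-membered ring of C9, C6, C5 and N2. C9 now bears four single bonds, to N2, C6, the unlabelled nitrogen and its amino group, and it is a stereocentre as drawn. N2 now bears three single bonds, to C5, C9 and the unlabelled nitrogen. C6 and C5 are the two ends of the double bond, with the amino group on C6 and the hydrogen on C5. Both barriers count from the minimum at the reactant end of the path, at B3LYP-D3(BJ)/def2-SVP, with geometries and harmonic frequencies of that level, as an ideal gas at 298.15 K and 1 atm; in this class one molecule passes through the saddle point. The Gibbs free energy of activation is the electronic barrier plus the changes in zero-point energy and thermal enthalpy, plus the entropy term, which is minus the temperature times the change in entropy. This step's barrier is 94.7 kcal/mol in electronic energy and 92.0 kcal/mol in free energy: a correction of -2.7 kcal/mol. 54 steps of the class are counted: their median correction is -2.9 kcal/mol, and four of five run from -3.5 kcal/mol to -1.8 kcal/mol; this step's correction lies inside that range. For a further step of the class: its electronic barrier less 2.9 kcal/mol, margin 1.1 kcal/mol: enough in at least four of five counted steps. For this step the median correction gives 91.8 kcal/mol, the computed barrier 92.0 kcal/mol: a gap of 0.2 kcal/mol, inside the margin.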